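At the reactant end of the path, before any bond has started to change, there are two molecules, an alcohol and a ketone. The step reads `[CH3:5][OH:3].CC(C)OC[C:2](C)=[O:9]>>[CH2:5]=[O:3].CC(C)OC[C@H:2](C)[OH:9]`. As drawn, from left to right, this step is an uncatalysed transfer of two hydrogens from an alcohol to a carbonyl group.

The alcohol is methanol, `[CH3:5][OH:3]`. Its carbon, C5, carries three hydrogens, and H5 is the one of these that moves. Its oxygen, O3, is singly bonded to C5 and carries H3. No further group sits on either atom, and the two remaining hydrogens on C5 stay where they are at both ends of the step.

The ketone is `C[C:2](=[O:9])COC(C)C`. Its carbonyl carbon, C2, is double-bonded to O9 and bears two groups, a methyl group and a methylene group. The methylene group is joined to an ether oxygen, and that oxygen carries an isopropyl group, which places the ether oxygen two bonds from C2. At this end of the path neither C2 nor O9 carries a hydrogen.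

Four bonds to hydrogen are at stake, along with two carbon-oxygen bonds. Between the two carbons, H5-C5 breaks and H5-C2 forms. Between the two oxygens, O3-H3 breaks and H3-O9 forms. Within methanol, C5-O3 rises to a double bond. Within the ketone, C2-O9 drops to a single bond. The partners exchange H3 and H5 and nothing else, and every carbon and oxygen atom stays in the molecule it began in. The bonds of the ether linkage and of the isopropyl group appear nowhere in the list of changes.

At the product end, C5 has gone from four neighbours to three, and `[CH2:5]=[O:3]` is formaldehyde, with two hydrogens on C5 and no hydrogen on O3. C2 has gone from three neighbours to four, and `CC(C)OC[C@H:2](C)[OH:9]` is a secondary alcohol. In it C2 bears the former H5, the hydroxyl oxygen O9 with the former H3 on it, the methyl group and the methylene group that leads to the ether oxygen. These are four different substituents, and the product is drawn with one defined configuration at C2. The two drawn ends fix which bonds change; they leave open how far each has come at any point between them.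

How far a bond has come means the share that it has made of its change in Wiberg bond order between the path's two ends; energies are electronic, at B3LYP-D3(BJ)/def2-SVP, in the gas phase, counted from the complex of the two partners. This step's barrier is 34.1 kcal/mol and its reaction energy +10.8 kcal/mol. The saddle point in numbers: H5-C2 1.35 Å (bond order 0.44), H3-O9 1.15 Å (bond order 0.48), H5-C5 1.33 Å (bond order 0.48) and O3-H3 1.24 Å (bond order 0.39). 51%: so far, on the mean, the four forming and breaking bonds have come at the saddle point; over 40 steps of the class, computed alike, the median is 51%, and the middle eight tenths run from 47% to 54%: this step lies inside that span. Halved at the median of their reaction energies, +5.8 kcal/mol, these steps show a median of 50% at the saddle points of the less uphill half and of 53% in the other half: in this class the bonds have come less far at the saddle points of the less uphill steps; this step is of the more uphill half. Three classes computed alike, in the order of their median reaction energies, each with that median and with the median of how far the bonds have come at its saddle points: 153 steps of the kind a 1,3-dipolar cycloaddition of an azide to an alkyne: -66.5 kcal/mol, 22%; 111 steps of the kind a Chapman rearrangement: -18.7 kcal/mol, 46%; this step's own class, 40 steps: +5.8 kcal/mol, 51%. A next step of this step's class has 4 points to allow for around the class's median: eight of ten or more of its steps keep within that; less far the less uphill that next step is.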